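The forecaster could see the drawn structures and the bonds that change, and it could see no computed number. The reaction as drawn is `COC(=O)[N:6]=[N+:4]=[N-:7].C[C:3]#[C:1]C(F)(F)F>>COC(=O)[n:6]1[n:4][n:7][c:1](C(F)(F)F)[c:3]1C`.

As drawn, from left to right, this step is a 1,3-dipolar cycloaddition of an azide to an alkyne.

Partner A is `COC(=O)[N:6]=[N+:4]=[N-:7]`, which bears N4, N6 and N7, and partner B is `C[C:3]#[C:1]C(F)(F)F`, which bears C1 and C3. N6 carries the ester group. C1 carries the trifluoromethyl group and C3 carries the methyl group. Two new bonds form, N6-C3 and N7-C1. The ring of the product has five atoms.

What barrier should this pair face? The forecaster reasoned that both partners were electron-poor. It thought that the ester group would pull density out of the azide, and that the trifluoromethyl group would lower the alkyne orbitals. The forecaster concluded that the two were poorly matched for a strong donor-acceptor interaction, and it judged the barrier from that poor match.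

How long should the two new bonds be at the transition state? The forecaster mistook the terminal N7 for the nucleophilic end, which in an azide is the substituted nitrogen, and reasoned that N7 would reach toward C1, which it took for the electrophilic carbon, though that is probably C3. It expected N7-C1 to be the shorter of the pair. On the same premises, it expected N6-C3 to be the longer one, with what it took to be a less nucleophilic nitrogen meeting a less electrophilic carbon.

Where on the path should the transition state lie? The forecaster judged that each partial bond would stand midway between contact and a full bond, and it concluded that the transition state would sit in the middle of the path.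

The height of the climb comes from the calculation. Unless something else is named, barriers are counted from the complex of the two partners and given in enthalpy, in the gas phase, at ωB97M-V/def2-TZVP//B3LYP-D3(BJ)/def2-SVP. The calculation gives a barrier that comes to 13.5 kcal/mol above the separated molecules, in electronic energy at B3LYP-D3(BJ)/def2-SVP in the gas phase. Its second figure for the climb is a barrier that comes to 24.2 kcal/mol above the complex of the two partners, in enthalpy at ωB97M-V/def2-TZVP//B3LYP-D3(BJ)/def2-SVP in the gas phase. The blind forecast of 24.0 kcal/mol for the barrier in enthalpy above the complex of the two partners at ωB97M-V/def2-TZVP//B3LYP-D3(BJ)/def2-SVP in the gas phase proved 0.2 kcal/mol too low, which counts as a hit. The step as a whole carries a -60.6 kcal/mol reaction energy between the minima at the two ends of the path, in enthalpy at ωB97M-V/def2-TZVP//B3LYP-D3(BJ)/def2-SVP in the gas phase.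

What does reaching that shape cost each partner? The electronic distortion energy of partner A at B3LYP-D3(BJ)/def2-SVP in the gas phase, 20.1 kcal/mol, is larger than that of partner B, 9.0 kcal/mol. Against this cost stands an electronic interaction energy of -15.5 kcal/mol between the two distorted partners at the transition state at B3LYP-D3(BJ)/def2-SVP in the gas phase.

Which pair of frontier orbitals lies closer? The gap from the HOMO of partner B to the LUMO of partner A at B3LYP-D3(BJ)/def2-SVP, 6.7 eV, is smaller than the gap from the HOMO of partner A to the LUMO of partner B at B3LYP-D3(BJ)/def2-SVP, 8.2 eV.

How long are the new bonds at the top of the climb? The optimised structure has N7-C1 at 2.16 Å at the transition state. The forecast of 2.15 Å for N7-C1 proved 0.01 Å too short, which counts as a hit. The same structure has N6-C3 at 2.24 Å. The forecast of 2.35 Å for N6-C3 proved 0.11 Å too long, which counts as a hit. The closed ring has N7-C1 at 1.37 Å at the product end of the path and N6-C3 at 1.38 Å.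

How far have the bonds come at that point? Charges are IAO charges and bond orders are Wiberg bond orders in the IAO basis, at B3LYP-D3(BJ)/def2-SVP. The computed structure shows an N7-C1 bond order of 0.29 at the transition state and an N6-C3 bond order of 0.24. Within the partners stand an N4-N7 bond order of 2.19 and a C3-C1 bond order of 2.45. The two forming bonds have made 21% of their change in bond order on average. The blind forecast that the transition state would be central does not hold: the saddle point is early.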